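What does the drawing itself show? The step is written `CO[c:1]1[cH:7][cH:4]oc(=O)[cH:8]1.C[C:6]#[C:3]Br>>CO[C:1]1=[CH:7][C@H:4]2OC(=O)[C@@H:8]1[C:6](C)=[C:3]2Br`. The pyrone `CO[c:1]1[cH:7][cH:4]oc(=O)[cH:8]1` has a six-membered ring with one oxygen in it. In that ring, C4 is bonded to the ring oxygen and C8 to the carbonyl carbon, and C1, the neighbour of C8, carries the methoxy group. On the alkyne `C[C:6]#[C:3]Br`, C3 carries the bromine and C6 the methyl group. Two bonds form, C8-C6 and C4-C3. In the product, C1-C7 is drawn as a double bond, and C6-C3, triple in the alkyne, is drawn as a double bond as well.

The step drawn here, read from left to right, is a Diels-Alder reaction of a 2-pyrone with an alkyne.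

How high is its barrier? That question needs three things fixed at the outset: which energy, counted from where, and by which method. And is there one number for one saddle point, or several? Unless something else is named, an energy here is an electronic energy at ωB97M-V/def2-TZVP on geometries from B3LYP-D3(BJ)/def2-SVP in the gas phase, and a barrier is counted from the separated molecules. The starting figure for this saddle point is a barrier of 26.9 kcal/mol in electronic energy above the separated molecules at ωB97M-V/def2-TZVP//B3LYP-D3(BJ)/def2-SVP in the gas phase.

What does each further term do to it? Zero-point energy is the vibrational energy that a molecule keeps even at absolute zero. With that term included, the step has a barrier of 27.6 kcal/mol in electronic energy with zero-point energy above the separated molecules at ωB97M-V/def2-TZVP//B3LYP-D3(BJ)/def2-SVP in the gas phase. Thermal terms come next, and the step shows a barrier of 27.2 kcal/mol in enthalpy above the separated molecules at ωB97M-V/def2-TZVP//B3LYP-D3(BJ)/def2-SVP in the gas phase. And the free energy? The calculation arrives at a barrier of 39.6 kcal/mol in free energy (harmonic, 1 atm) above the separated molecules at ωB97M-V/def2-TZVP//B3LYP-D3(BJ)/def2-SVP in the gas phase. What does that move amount to with the method that made the geometries? Going from electronic energy to free energy (harmonic, 1 atm) at B3LYP-D3(BJ)/def2-SVP in the gas phase raises the barrier, counted from the separated molecules, by 12.7 kcal/mol.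

Two choices remain inside the free energy, and each has to be named. The treatment of the low modes is one, and it brings a barrier of 40.3 kcal/mol in free energy (low modes after Grimme, 1 atm) above the separated molecules at ωB97M-V/def2-TZVP//B3LYP-D3(BJ)/def2-SVP in the gas phase. The standard state is the other, and it brings a barrier of 37.7 kcal/mol in free energy (harmonic, 1 M) above the separated molecules at ωB97M-V/def2-TZVP//B3LYP-D3(BJ)/def2-SVP in the gas phase. Both choices at once give a barrier of 38.4 kcal/mol in free energy (low modes after Grimme, 1 M) above the separated molecules at ωB97M-V/def2-TZVP//B3LYP-D3(BJ)/def2-SVP in the gas phase.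

So far one method has supplied the energies. What happens if the geometries stay and the method changes? The barrier in electronic energy above the separated molecules in the gas phase, always with the saddle point and the minima on both sides as optimised at B3LYP-D3(BJ)/def2-SVP, comes to 22.1 kcal/mol at B3LYP-D3(BJ)/def2-SVP, 24.7 kcal/mol at M06-2X/6-31G(d), 20.7 kcal/mol at PBE0-D3(BJ)/def2-SVP and 26.9 kcal/mol at ωB97M-V/def2-TZVP. How far does each of the other two hybrid methods move from the one that made the geometries? Set against B3LYP-D3(BJ)/def2-SVP, M06-2X/6-31G(d)//B3LYP-D3(BJ)/def2-SVP raises the barrier, counted from the separated molecules, by 2.6 kcal/mol, both in electronic energy in the gas phase. On the other side, set against B3LYP-D3(BJ)/def2-SVP, PBE0-D3(BJ)/def2-SVP//B3LYP-D3(BJ)/def2-SVP lowers the barrier, counted from the separated molecules, by 1.4 kcal/mol, both in electronic energy in the gas phase.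

Where does the step lead? The path shows a reaction energy of -34.0 kcal/mol in electronic energy between the minima at the two ends of the path at B3LYP-D3(BJ)/def2-SVP in the gas phase. The step has a reaction energy of -38.4 kcal/mol in electronic energy between the minima at the two ends of the path at ωB97M-V/def2-TZVP//B3LYP-D3(BJ)/def2-SVP in the gas phase.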